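I start from the drawing: `CCO[C:1]1=[CH:9][CH:4]=[CH:3][C@@:2]1(C)[C:6](=O)OC>>CCO[C:1]1=[C:2](C)[C@H:3]([C:6](=O)OC)[CH:4]=[CH:9]1`. The ring has five carbons. C2 is the saturated ring carbon. It carries a methyl group and the ester group, whose carbonyl carbon is C6. C1 stands next to C2 and carries the ethoxy group. C3 stands on the other side of C2 and carries a hydrogen. In the reactant, C1 and C9 share a double bond, and so do C3 and C4. In the product, the double bonds lie between C1 and C2 and between C4 and C9. The ester group now sits on C3, and the methyl group stays on C2. I commit to the bond changes: C6-C2 breaks and C6-C3 forms.

As drawn, from left to right, this step is a [1,5]-sigmatropic shift of an acyl group around a cyclopentadiene ring.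

What should that cost? The forecaster reasoned that the carbonyl carbon C6 could accept electron density from the diene. It reasoned that the ethoxy group on C1 would push density toward C6. The forecaster concluded that the ester group should migrate with ease.

Where should the step end? The forecaster expected a gain from the double bond between C1 and C2 with its ethoxy and methyl groups. It reasoned that the quaternary carbon C2 would give way to a tertiary carbon at C3. The forecaster concluded that the step should run downhill.

Now I need a number, so I fix the convention. What follows is electronic energy at ωB97M-V/def2-TZVP on geometries from B3LYP-D3(BJ)/def2-SVP in the gas phase wherever nothing else is named, with each barrier counted from the reactant at its lowest located minimum. The calculation gives a 33.2 kcal/mol barrier in electronic energy above the reactant at its lowest located minimum at ωB97M-V/def2-TZVP//B3LYP-D3(BJ)/def2-SVP in the gas phase. The blind forecast of 23.0 kcal/mol for the barrier in electronic energy above the reactant at its lowest located minimum at ωB97M-V/def2-TZVP//B3LYP-D3(BJ)/def2-SVP in the gas phase was 10.2 kcal/mol too low.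

From where do I count? One molecule goes in and one comes out. The minimum at the reactant end of the path is a starting point of its own. From there I read a 32.3 kcal/mol barrier in electronic energy above the minimum at the reactant end of the path at ωB97M-V/def2-TZVP//B3LYP-D3(BJ)/def2-SVP in the gas phase.

Now the method. Keeping the structures of the saddle point and of the minima on both sides as B3LYP-D3(BJ)/def2-SVP gave them, the barrier in electronic energy above the reactant at its lowest located minimum in the gas phase is 30.0 kcal/mol at B3LYP-D3(BJ)/def2-SVP, 29.7 kcal/mol at B3LYP-D3(BJ)/6-31G(d), 28.9 kcal/mol at PBE0-D3(BJ)/def2-TZVP, 32.2 kcal/mol at ωB97X-D/def2-TZVP and 33.2 kcal/mol at ωB97M-V/def2-TZVP. I take the shifts one at a time. First the change of basis set: going from B3LYP-D3(BJ)/def2-SVP to B3LYP-D3(BJ)/6-31G(d)//B3LYP-D3(BJ)/def2-SVP, in electronic energy in the gas phase, moves the barrier, counted from the reactant at its lowest located minimum, by 0.3 kcal/mol, which counts as about the same. Then another functional: going from B3LYP-D3(BJ)/def2-SVP to PBE0-D3(BJ)/def2-TZVP//B3LYP-D3(BJ)/def2-SVP, in electronic energy in the gas phase, lowers the barrier, counted from the reactant at its lowest located minimum, by 1.1 kcal/mol. One more functional remains: going from B3LYP-D3(BJ)/def2-SVP to ωB97X-D/def2-TZVP//B3LYP-D3(BJ)/def2-SVP, in electronic energy in the gas phase, raises the barrier, counted from the reactant at its lowest located minimum, by 2.2 kcal/mol.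

The continuum media come last. Going from the gas phase to a conductor-like polarizable continuum model of acetonitrile at B3LYP-D3(BJ)/def2-SVP, in electronic energy, moves the barrier, counted from the reactant at its lowest located minimum, by 0.4 kcal/mol, which counts as about the same. I swap the model and keep the solvent: going from the gas phase to the SMD (solvation model based on density) continuum model of acetonitrile at B3LYP-D3(BJ)/def2-SVP, in electronic energy, moves the barrier, counted from the reactant at its lowest located minimum, by 0.4 kcal/mol, which counts as about the same. Now the second solvent: going from the gas phase to a conductor-like polarizable continuum model of toluene at B3LYP-D3(BJ)/def2-SVP, in electronic energy, moves the barrier, counted from the reactant at its lowest located minimum, by 0.2 kcal/mol, which counts as about the same. Its other model remains: going from the gas phase to the SMD (solvation model based on density) continuum model of toluene at B3LYP-D3(BJ)/def2-SVP, in electronic energy, moves the barrier, counted from the reactant at its lowest located minimum, by 0.2 kcal/mol, which counts as about the same.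

Where does the step lead? The step shows a reaction energy in electronic energy between the minima at the two ends of the path at ωB97M-V/def2-TZVP//B3LYP-D3(BJ)/def2-SVP in the gas phase that comes to 0.8 kcal/mol. The path also has a reaction energy in electronic energy between the minima at the two ends of the path at B3LYP-D3(BJ)/def2-SVP in the gas phase that comes to 0.5 kcal/mol. The two sides have a reaction energy in electronic energy between the separate, relaxed molecules of the two sides at ωB97M-V/def2-TZVP//B3LYP-D3(BJ)/def2-SVP in the gas phase that comes to 0.9 kcal/mol. The blind forecast of -5.0 kcal/mol for the reaction energy in electronic energy between the separate, relaxed molecules of the two sides at ωB97M-V/def2-TZVP//B3LYP-D3(BJ)/def2-SVP in the gas phase was 5.9 kcal/mol too low.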